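In `C[C:2]#[N+:3][O-:1].CO[C@@H](C)[CH:5]=[O:9]>>CO[C@@H](C)[C@@H:5]1[O:1][N:3]=[C:2](C)[O:9]1` the bonds to be made are C2-O9 and O1-C5, and no pair of bonded atoms comes wholly apart. As drawn, from left to right, this step is a 1,3-dipolar cycloaddition of a nitrile oxide to a carbonyl group. The nitrile oxide `C[C:2]#[N+:3][O-:1]` is a chain of C2, N3 and O1: C2 carries a methyl group and a triple bond to N3, N3 bears the formal positive charge, and O1, at the end of the chain, bears the formal negative charge. The carbonyl partner `CO[C@@H](C)[CH:5]=[O:9]` is an aldehyde: C5 carries one hydrogen and a double bond to O9, and its remaining bond leads to a carbon bearing a methoxy group, a methyl group and a hydrogen, a stereocentre as drawn. The product side holds one molecule, `CO[C@@H](C)[C@@H:5]1[O:1][N:3]=[C:2](C)[O:9]1`, with a five-membered ring running C5, O1, N3, C2, O9 and back to C5. In this ring, O9-C5 drops to a single bond, and C2-N3 stands as a double bond where the nitrile oxide has a triple bond. C2 now bears O9 beside N3 and its methyl group. C5 bears the ring oxygens O1 and O9 along with its hydrogen and the side chain, and it is a second stereocentre as drawn. The product carries no formal charge. The geometries come from B3LYP-D3(BJ)/def2-SVP and stay the same at both levels; the comparison is of electronic energies in the gas phase; a reaction energy is the difference between the separate, relaxed molecules of the two sides. This step's reaction energy is -31.3 kcal/mol at B3LYP/def2-SVP and -36.7 kcal/mol at B3LYP-D3(BJ)/def2-SVP, a shift of -5.4 kcal/mol. Among the 73 steps counted for this class, the median shift is -5.1 kcal/mol, with eight of ten between -5.7 kcal/mol and -4.2 kcal/mol; this step, one of those counted, lies inside that span. As to a further step of the class, take 5.1 kcal/mol off the value at B3LYP/def2-SVP, and the result estimates its reaction energy at B3LYP-D3(BJ)/def2-SVP; the margin is 0.9 kcal/mol (how far the span above reaches from its median); such a margin covers the move from one level to the other and says nothing of the error left at the second. Worked on this step, -31.3 kcal/mol less 5.1 kcal/mol makes -36.4 kcal/mol; the value computed at B3LYP-D3(BJ)/def2-SVP is -36.7 kcal/mol; the difference, 0.3 kcal/mol, is inside the margin.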